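Start with the bonds that change in `O=C1CC/[N+:7](=[CH:6]/C2CC2)[N-:2]1.C[N:3]=[CH2:9]>>C[N:3]1[N:2]2C(=O)CC[N:7]2[C@@H:6](C2CC2)[CH2:9]1`. You have to make C6-C9 and N2-N3, while C6-N7 drops to a single bond and C9-N3 drops to a single bond. As drawn, from left to right, this step is a 1,3-dipolar cycloaddition of an azomethine imine to an imine. This way round is one of two ways in which these two partners could add; calculation alone does not settle which way such partners take in an experiment. Partner A is `O=C1CC/[N+:7](=[CH:6]/C2CC2)[N-:2]1`, which bears N2, C6 and N7, and partner B is `[CH2:9]=[N:3]C`, which bears N3 and C9.

Now look at what sits around the reacting atoms. Partner A is built on a five-membered ring that holds a carbonyl group. N2 is bonded to the carbonyl carbon and carries the formal negative charge, N7 carries the formal positive charge, and C6 bears a cyclopropyl group. In partner B, N3 bears a methyl group and C9 is a methylene end. So what do you need to ask? How far has each new bond come at the transition state, which partner gives electrons, what does it cost to bend each partner into shape, and how high is the barrier?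

Take the lengths to begin with. The optimised structure is exo and has lengths of 1.94 Å for C6-C9 and 2.24 Å for N2-N3 at the transition state. The new ring closes at a C6-C9 distance of 1.56 Å at the product end of the path and an N2-N3 distance of 1.38 Å.

How far has each bond come? Bond orders are Wiberg bond orders in the IAO basis and charges are IAO charges, at B3LYP-D3(BJ)/def2-SVP. The two new bonds stand at a C6-C9 bond order of 0.54 at the transition state and an N2-N3 bond order of 0.29, and the two drawn double bonds at a C6-N7 bond order of 1.21 and a C9-N3 bond order of 1.45. C6-C9 is further along than N2-N3 at the transition state. In terms of progress, C6-C9 stands at 55% of its change in bond order at the transition state, while N2-N3 stands at 28% of its change in bond order.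

Where between reactant and product are you, then? On average the two forming bonds stand at 42% of their change in bond order, and the transition state is central. The path has a single stage.

Which partner gives electrons? Partner A has given up 0.11 e of charge at the transition state, and partner B has taken up 0.11 e of charge at the transition state.

Now for the energies: the level is PBE0-D3(BJ)/def2-TZVP//B3LYP-D3(BJ)/def2-SVP in the gas phase, the energies are given in electronic energy and a barrier is counted from the separated molecules, unless something else is named. What does the bending cost you? The electronic distortion energy of partner A at B3LYP-D3(BJ)/def2-SVP in the gas phase, 24.5 kcal/mol, is larger than that of partner B, 13.4 kcal/mol. Against that, the calculation gives an electronic interaction energy of -23.8 kcal/mol between the two distorted partners at the transition state at B3LYP-D3(BJ)/def2-SVP in the gas phase.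

How high is the barrier? The climb comes out as a 15.9 kcal/mol barrier at PBE0-D3(BJ)/def2-TZVP//B3LYP-D3(BJ)/def2-SVP in the gas phase, in electronic energy, above the separated molecules.

And where does the step end? You arrive at a -14.7 kcal/mol reaction energy at PBE0-D3(BJ)/def2-TZVP//B3LYP-D3(BJ)/def2-SVP in the gas phase, in electronic energy, between the separate, relaxed molecules of the two sides.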